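`[H]/[N:7]=[C:1](/OC[CH:9]=[O:4])[CH3:2]`

Student: How high is the barrier of this ring closure, and how does the number depend on the level that is named with it?

Tutor: Start with the bonds. C9-H2 forms and N7-O4 forms, while C2-H2 breaks. You can read all of this from the labelled reaction, `[H]/[N:7]=[C:1](/OC[CH:9]=[O:4])[CH3:2]>>C1O[C:1](=[CH2:2])[NH:7][O:4][CH2:9]1`. In the reactant `[H]/[N:7]=[C:1](\[CH3:2])OC[CH:9]=[O:4]` the carbon C1 carries three things: the imine nitrogen N7, the methyl carbon C2 with its hydrogen H2, and an ether oxygen whose chain ends in the aldehyde group made of C9 and O4. The hydrogen H2 leaves the methyl group and lands on the aldehyde carbon C9. The aldehyde oxygen O4 becomes attached to N7. In the same step C2-C1 rises to a double bond, C1-N7 drops to a single bond, and C9-O4 drops to a single bond. The product `[CH2:2]=[C:1]1[NH:7][O:4][CH2:9]CO1` is a ring with a methylene group standing outside it on C1. At the saddle point the reacting atoms form a ring of six atoms.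

Now the questions. How high is the climb to that saddle point? What do the other levels give on the same structures? By how much does each of them differ from the level that found the geometries?

An energy needs its convention stated: the level is B3LYP-D3(BJ)/def2-SVP in the gas phase and the energies are given in electronic energy, unless something else is named; a barrier is counted from the minimum at the reactant end of the path. With the geometries' own level, the step has a barrier in electronic energy above the minimum at the reactant end of the path at B3LYP-D3(BJ)/def2-SVP in the gas phase that comes to 84.4 kcal/mol. The other levels are single points on those structures. Without the dispersion term, the step shows a barrier in electronic energy above the minimum at the reactant end of the path at B3LYP/def2-SVP//B3LYP-D3(BJ)/def2-SVP in the gas phase that comes to 85.9 kcal/mol. Next in the list comes a barrier in electronic energy above the minimum at the reactant end of the path at M06-2X/def2-TZVP//B3LYP-D3(BJ)/def2-SVP in the gas phase that comes to 93.8 kcal/mol. The last single point yields a barrier in electronic energy above the minimum at the reactant end of the path at ωB97M-V/def2-TZVP//B3LYP-D3(BJ)/def2-SVP in the gas phase that comes to 91.9 kcal/mol.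

The reaction energies belong in a paragraph of their own. The geometries' own level has a reaction energy of 43.3 kcal/mol in electronic energy between the minima at the two ends of the path at B3LYP-D3(BJ)/def2-SVP in the gas phase. Beside it stands a reaction energy of 43.3 kcal/mol in electronic energy between the minima at the two ends of the path at B3LYP/def2-SVP//B3LYP-D3(BJ)/def2-SVP in the gas phase. Then we have a reaction energy of 42.8 kcal/mol in electronic energy between the minima at the two ends of the path at M06-2X/def2-TZVP//B3LYP-D3(BJ)/def2-SVP in the gas phase. The fourth value is a reaction energy of 44.0 kcal/mol in electronic energy between the minima at the two ends of the path at ωB97M-V/def2-TZVP//B3LYP-D3(BJ)/def2-SVP in the gas phase.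

Now the shifts of the barrier, in the same order of levels. In electronic energy in the gas phase, the change from B3LYP-D3(BJ)/def2-SVP to B3LYP/def2-SVP//B3LYP-D3(BJ)/def2-SVP raises the barrier, counted from the minimum at the reactant end of the path, by 1.5 kcal/mol. In electronic energy in the gas phase, the change from B3LYP-D3(BJ)/def2-SVP to M06-2X/def2-TZVP//B3LYP-D3(BJ)/def2-SVP raises the barrier, counted from the minimum at the reactant end of the path, by 9.4 kcal/mol. In electronic energy in the gas phase, the change from B3LYP-D3(BJ)/def2-SVP to ωB97M-V/def2-TZVP//B3LYP-D3(BJ)/def2-SVP raises the barrier, counted from the minimum at the reactant end of the path, by 7.5 kcal/mol.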